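The forecaster thought that six electrons would move around this ring and push out carbon dioxide. I take that as my starting point and check the drawing. The reactant `O=[C:5]1[CH2:1][CH:4]=[C:7](c2ccccc2Cl)[CH2:2][O:6]1` is a six-membered ring of C5, C1, C4, C7, C2 and O6. C5 carries the carbonyl oxygen. C7 carries the chlorophenyl group. Two bonds break: C1-C5, a carbon-carbon bond next to the carbonyl, and C2-O6, the ester carbon-oxygen bond. C1-C4 rises to a double bond. C7-C2 rises to a double bond. C4-C7 drops to a single bond. O6-C5 gains double-bond character. The products are `O=C=O` and the diene `C=CC(=C)c1ccccc1Cl`. I commit to that bookkeeping.

Now the forecast, step by step. The forecaster reasoned that the two breaking bonds would differ. It reasoned that C1-C5 should stretch clearly more than C2-O6. The forecaster argued that the neighbouring alkene would stabilise the allylic character developing at C1. It expected O6 to keep partial bonding to C2 for longer. The forecaster pictured a transition state in the centre of the path. The forecaster judged that the aryl group on C7 would lower the barrier somewhat, and it reasoned that the ortho chlorine would blunt that help. The forecaster assumed that a ring of this type would need strong heating to lose carbon dioxide. The forecaster inferred a figure for the barrier from that, and it guessed a length for each breaking bond.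

I turn to the calculation. What does the path look like? The path runs in one stage. How far does each breaking bond stretch? I begin with the carbon-carbon bond. The optimised structures have C1-C5 at 1.52 Å at the reactant end of the path and C1-C5 at 1.79 Å at the transition state. The forecast of 2.25 Å for C1-C5 is 0.46 Å longer than the calculated value. Now the carbon-oxygen bond. The calculation holds C2-O6 at 1.43 Å at the reactant end of the path and C2-O6 at 2.15 Å at the transition state. For this second distance, the forecast of 2.00 Å for C2-O6 is 0.15 Å shorter than the calculated value and counts as a hit.

Next I ask how much bonding is left at the saddle point. By bond order is meant the Wiberg bond order in the IAO basis, by charge the IAO charge, at B3LYP-D3(BJ)/def2-SVP. The two breaking bonds stand at a C1-C5 bond order of 0.60 at the transition state and a C2-O6 bond order of 0.30. Around the ring I find a C1-C4 bond order of 1.32, a C7-C2 bond order of 1.46 and an O6-C5 bond order of 1.51. The remaining bond shows a C4-C7 bond order of 1.37. How far has each breaking bond come? C1-C5 stands at 38% of its change in bond order, and C2-O6 stands at 68% of its change in bond order. Along the path C1-C5 lags behind C2-O6. The blind forecast that C1-C5 would stretch more, with O6 staying bonded to C2 for longer, does not hold. On average the two breaking bonds stand at 53% of their change in bond order at the transition state. The blind forecast that the transition state would be central holds: the saddle point is central.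

I leave the energies for the end. The level is ωB97M-V/def2-TZVP//B3LYP-D3(BJ)/def2-SVP in the gas phase and the energies are given in enthalpy, unless something else is named; a barrier is counted from the minimum at the reactant end of the path. The whole step carries a -1.7 kcal/mol reaction energy in enthalpy between the minima at the two ends of the path at ωB97M-V/def2-TZVP//B3LYP-D3(BJ)/def2-SVP in the gas phase. For the climb, on the geometries optimised at B3LYP-D3(BJ)/def2-SVP, the saddle point's and those of the minima on both sides, the barrier in enthalpy above the minimum at the reactant end of the path in the gas phase comes to 37.5 kcal/mol at B3LYP-D3(BJ)/def2-SVP, 34.6 kcal/mol at B3LYP-D3(BJ)/def2-TZVP, 43.1 kcal/mol at M06-2X/6-311+G(d,p), 40.3 kcal/mol at PBE0-D3(BJ)/def2-TZVP and 42.7 kcal/mol at ωB97M-V/def2-TZVP. On its height, the blind forecast of 36.0 kcal/mol for the barrier in enthalpy above the minimum at the reactant end of the path at ωB97M-V/def2-TZVP//B3LYP-D3(BJ)/def2-SVP in the gas phase lies 6.7 kcal/mol under the calculated value.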